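`[BH3-:9][NH3+:4].C[Si](C)(C)C[N:6]=[CH2:5]`

On the imine, N6 carries a trimethylsilylmethyl group, and C5 at the other end of the double bond is a bare methylene end. In the other molecule, B9 bears three hydrogens, H9 among them, and N4 bears three, H4 among them. B9 has a formal minus charge and N4 a formal plus charge. The reaction as drawn is `[BH3-:9][NH3+:4].C[Si](C)(C)C[N:6]=[CH2:5]>>[BH2:9][NH2:4].C[Si](C)(C)C[NH:6][CH3:5]`.

The step drawn here, read from left to right, is a transfer of two hydrogens from an amine borane to an imine.

Which bonds have to change? H4-N6 and H9-C5 form, H4-N4 and B9-H9 break, and C5-N6 drops to a single bond.

What should the energy profile look like? From the structures one would expect H9 to travel as a hydride to an electrophilic C5 and H4 to travel as a proton to a basic N6. The forecaster thought the two hydrogens would have opposite polarity and that the two imine ends would too. The forecaster judged that the trimethylsilylmethyl group would slightly raise the basicity of N6. The forecaster reasoned that stretching bonds at once would cost energy but that well-coupled motions would ease the cost. Loss of hydrogen from the amine borane should be close to energy-neutral on its own, and saturating the imine should release a good deal of energy. The forecaster concluded that the step should run clearly downhill.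

How high is the barrier in the calculation? Energies are given in electronic energy at ωB97M-V/def2-TZVP//B3LYP-D3(BJ)/def2-SVP in the gas phase, unless something else is named, and a barrier is counted from the separated molecules. The calculation gives a barrier in electronic energy above the separated molecules at ωB97M-V/def2-TZVP//B3LYP-D3(BJ)/def2-SVP in the gas phase that comes to 13.0 kcal/mol. The blind forecast of 22.0 kcal/mol for the barrier in electronic energy above the separated molecules at ωB97M-V/def2-TZVP//B3LYP-D3(BJ)/def2-SVP in the gas phase came out 9.0 kcal/mol too high.

What becomes of that barrier when the kind of energy changes? The first correction leaves a barrier in electronic energy with zero-point energy above the separated molecules at ωB97M-V/def2-TZVP//B3LYP-D3(BJ)/def2-SVP in the gas phase that comes to 11.6 kcal/mol. Going from electronic energy to electronic energy with zero-point energy at B3LYP-D3(BJ)/def2-SVP in the gas phase lowers the barrier, counted from the separated molecules, by 1.4 kcal/mol. The enthalpy of activation is the heat content of the saddle point minus that of the separated molecules, with zero-point and thermal energy included. This kind of energy brings a barrier in enthalpy above the separated molecules at ωB97M-V/def2-TZVP//B3LYP-D3(BJ)/def2-SVP in the gas phase that comes to 10.6 kcal/mol. Going from electronic energy to enthalpy at B3LYP-D3(BJ)/def2-SVP in the gas phase lowers the barrier, counted from the separated molecules, by 2.4 kcal/mol. Next comes a barrier in free energy (harmonic, 1 atm) above the separated molecules at ωB97M-V/def2-TZVP//B3LYP-D3(BJ)/def2-SVP in the gas phase that comes to 22.7 kcal/mol. Going from electronic energy to free energy (harmonic, 1 atm) at B3LYP-D3(BJ)/def2-SVP in the gas phase raises the barrier, counted from the separated molecules, by 9.7 kcal/mol. The treatment of the low modes brings a barrier in free energy (low modes after Grimme, 1 atm) above the separated molecules at ωB97M-V/def2-TZVP//B3LYP-D3(BJ)/def2-SVP in the gas phase that comes to 23.3 kcal/mol. The other standard state gives a barrier in free energy (harmonic, 1 M) above the separated molecules at ωB97M-V/def2-TZVP//B3LYP-D3(BJ)/def2-SVP in the gas phase that comes to 20.8 kcal/mol. The last combination gives a barrier in free energy (low modes after Grimme, 1 M) above the separated molecules at ωB97M-V/def2-TZVP//B3LYP-D3(BJ)/def2-SVP in the gas phase that comes to 21.4 kcal/mol.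

What do other levels make of the same structures? The barrier in electronic energy above the separated molecules in the gas phase, always with the saddle point and the minima on both sides as optimised at B3LYP-D3(BJ)/def2-SVP, comes to 5.1 kcal/mol at B3LYP-D3(BJ)/def2-SVP, 9.6 kcal/mol at B3LYP-D3(BJ)/def2-TZVP, 2.5 kcal/mol at PBE0-D3(BJ)/def2-SVP and 13.0 kcal/mol at ωB97M-V/def2-TZVP. Set against B3LYP-D3(BJ)/def2-SVP, B3LYP-D3(BJ)/def2-TZVP//B3LYP-D3(BJ)/def2-SVP raises the barrier, counted from the separated molecules, by 4.5 kcal/mol, both in electronic energy in the gas phase. Set against B3LYP-D3(BJ)/def2-SVP, PBE0-D3(BJ)/def2-SVP//B3LYP-D3(BJ)/def2-SVP lowers the barrier, counted from the separated molecules, by 2.6 kcal/mol, both in electronic energy in the gas phase.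

Where does the step lead? The path has a reaction energy in electronic energy between the minima at the two ends of the path at B3LYP-D3(BJ)/def2-SVP in the gas phase that comes to -18.9 kcal/mol. It also has a reaction energy in electronic energy between the minima at the two ends of the path at ωB97M-V/def2-TZVP//B3LYP-D3(BJ)/def2-SVP in the gas phase that comes to -21.4 kcal/mol. The step shows a reaction energy in electronic energy between the separate, relaxed molecules of the two sides at ωB97M-V/def2-TZVP//B3LYP-D3(BJ)/def2-SVP in the gas phase that comes to -29.5 kcal/mol. The blind forecast of -17.0 kcal/mol for the reaction energy in electronic energy between the separate, relaxed molecules of the two sides at ωB97M-V/def2-TZVP//B3LYP-D3(BJ)/def2-SVP in the gas phase came out 12.5 kcal/mol too high.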